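Looking at `C[C:3](C)=[N:8][CH2:2][N:5](C)C>>C[C:3](C)([N:8]=[CH2:2])[N:5](C)C`, I can see that N5-C3 has to be made and C2-N5 has to be broken, but what does this step actually do, and what barrier does it carry?

In this step, as in every member of its class, a carbon-nitrogen bond forms, a carbon-nitrogen bond breaks, a carbon-nitrogen single bond becomes a double bond and a carbon-nitrogen double bond becomes a single bond; the members are steps that start from one molecule, all from a public data set and recomputed here. The sorting looks at the changing bonds and at which of them share an atom, at nothing beyond in the molecule; the members hold up to 10 non-hydrogen atoms.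

Start with the reactant, `C[C:3](C)=[N:8][CH2:2][N:5](C)C`, an open chain. C3 carries two methyl groups and is doubly bonded to N8. N8 is singly bonded to C2, a methylene carbon, and C2 is bonded to N5. N5 carries two methyl groups, which gives it three carbon neighbours. The two nitrogen atoms are linked through C2, and C3 lies one bond beyond N8.

In the step, N5 gives up its bond to C2 and takes up a bond to C3: N5-C3 forms and C2-N5 breaks. Around N8, C3-N8 drops to a single bond and C2-N8 rises to a double bond. At the saddle point, the reacting atoms C3, N8, C2 and N5 form a ring of four atoms.

The product, `[CH2:2]=[N:8][C:3](C)(C)[N:5](C)C`, is an open chain as well. The new bond to N5 gives C3 four non-hydrogen neighbours: two methyl groups, N8 and N5. C2 is now a methylene end, doubly bonded to N8.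

Gas phase, electronic energies, barriers from the minimum at the reactant end of the path; the geometries come from B3LYP-D3(BJ)/def2-SVP. -0.5 kcal/mol: by so much this step's barrier moves from M06-2X/def2-TZVP, 56.3 kcal/mol, to ωB97M-V/def2-TZVP, 55.8 kcal/mol. Among the 116 steps of its class computed alike the median move is -1.6 kcal/mol; between -2.4 kcal/mol and -0.6 kcal/mol lie eight of ten: this step lies over the upper end of that span. Take the barrier at M06-2X/def2-TZVP of a next step computed alike and add the median of its class; the barrier at ωB97M-V/def2-TZVP should lie within 1.0 kcal/mol of that: the sum lay that near in eight of ten or more of the steps counted. If nothing is added, this step's barrier at M06-2X/def2-TZVP is 0.5 kcal/mol off the one at ωB97M-V/def2-TZVP; adding the median gives 54.7 kcal/mol and leaves 1.1 kcal/mol: outside the allowance; for this one step adding the median widens the miss. This step belongs to the 116 steps counted.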